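The forecaster's first thought was that the amide's carbon-nitrogen bond would add across the end double bond of the cumulene through a tight array of four atoms. The forecaster reasoned that such an exchange should be costly. It reasoned that the nitrogen lone pair shares itself with the carbonyl group and stiffens the bond to be cut, and that this stabilisation would be lost as the bond stretches. The forecaster thought the cumulene would be a willing partner, but it thought that squeezing four atoms into a small rectangle would keep the barrier large. On geometry, the forecaster argued that the new carbon-carbon bond should already be tight at the top of the hill, since the inner cumulene carbon would need to be pinned before the amide bond could let go. The forecaster expected the amide bond to be strongly stretched there, since it thought the loss of delocalisation would make the system commit late. From both distances the forecaster concluded that the transition state would lie on the late side.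

Now to the structures themselves. The reaction is `C=C=[C:3]=[CH2:9].C[C:7](=O)[NH2:8]>>C=C=[C:3]([C:7](C)=O)[CH2:9][NH2:8]`, and partner A is `C[C:7]([NH2:8])=O`, which bears C7 and N8, and partner B is `C=C=[C:3]=[CH2:9]`, which bears C3 and C9. As drawn, C7-C3 forms and N8-C9 forms, while C7-N8 breaks, giving `C=C=[C:3]([CH2:9][NH2:8])[C:7](C)=O` with the acetyl group on C3 and the amino group on the methylene carbon C9. The reacting atoms C7, N8, C9 and C3 form a ring of four atoms at the transition state.

The carbon-carbon contact is the natural place to start looking at the saddle point. The optimised structure has C7-C3 at 2.40 Å at the transition state, against C7-C3 at 1.51 Å at the product end of the path. The blind forecast of 1.98 Å for C7-C3 at the transition state was 0.42 Å too short. Next comes the amide bond. The path begins with C7-N8 at 1.37 Å at the reactant end of the path, and the saddle point shows C7-N8 at 1.53 Å at the transition state. For this bond, the forecast of 2.05 Å for C7-N8 was 0.52 Å too long. The remaining contact is the one from nitrogen to the methylene end, and the calculation finds N8-C9 at 1.79 Å.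

How far has each bond come by then? A word on bookkeeping: bond orders are Wiberg bond orders in the IAO basis and charges are IAO charges, at B3LYP-D3(BJ)/def2-SVP. By that count, N8-C9 stands at 57% of its change in bond order at the transition state, while C7-N8 stands at 31% of its change in bond order and C7-C3 stands at 15% of its change in bond order. In the sequence of events, along the path C7-C3 lags behind N8-C9, and along the path the bonds change in one stage. The motion across the top carries a single imaginary frequency of 675i cm-1, and of the stretching of the three forming and breaking bonds in the imaginary mode, N8-C9 makes up 62%. Electrons move between the two molecules as well: partner A has given up 0.28 e of charge at the transition state. Over the whole set, on average the three forming and breaking bonds stand at 34% of their change in bond order at the transition state. On where the saddle point lies along the path: the blind forecast that the transition state would be late does not hold: the transition state is early.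

That leaves the height of the hill. For the convention, energies are given in electronic energy at M06-2X/def2-TZVP//B3LYP-D3(BJ)/def2-SVP in the gas phase, unless something else is named, and a barrier is counted from the separated molecules. Bending the two molecules into shape has its price, and the electronic distortion energy of partner A at B3LYP-D3(BJ)/def2-SVP in the gas phase, 15.5 kcal/mol, is smaller than that of partner B, 19.7 kcal/mol. The computed contact between them at the top comes as an electronic interaction energy of 13.4 kcal/mol between the two distorted partners at the transition state at B3LYP-D3(BJ)/def2-SVP in the gas phase. A second functional on the same geometries gives a 51.7 kcal/mol barrier in electronic energy above the separated molecules at ωB97M-V/def2-TZVP//B3LYP-D3(BJ)/def2-SVP in the gas phase. The reference value is a 52.3 kcal/mol barrier in electronic energy above the separated molecules at M06-2X/def2-TZVP//B3LYP-D3(BJ)/def2-SVP in the gas phase. The blind forecast of 52.0 kcal/mol for the barrier in electronic energy above the separated molecules at M06-2X/def2-TZVP//B3LYP-D3(BJ)/def2-SVP in the gas phase was 0.3 kcal/mol too low, which counts as a hit.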